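At the reactant end of the path, before any bond has started to change, the molecule is `C[C@@H]1OOO[C@H]1C(C)(C)C`, with its atoms labelled `CC(C)(C)[C@@H:2]1[O:7][O:3][O:8][C@H:5]1C`. It is a single ring of five atoms: going round, C2 is bonded to O7, O7 to O3, O3 to O8, O8 to C5, and C5 back to C2. Three oxygen atoms stand in a row, and two carbon atoms stand side by side. Every bond of the ring is drawn single, and no formal charge appears anywhere in the molecule.

What sits on the reacting atoms? C2 bears a tert-butyl group and one hydrogen. C5 bears a methyl group and one hydrogen. Each of these ring carbons also has one oxygen neighbour: O7 on C2, O8 on C5. The middle oxygen, O3, has only O7 and O8 as neighbours. The two carbons of the ring therefore differ in one respect alone, the group that each one bears.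

Where does the path lead? The reaction as drawn is `CC(C)(C)[C@@H:2]1[O:7][O:3][O:8][C@H:5]1C>>C[CH:5]=[O:8].CC(C)(C)/[CH:2]=[O+:7]/[O-:3]`. As drawn, from left to right, this step is a cycloreversion of a primary ozonide to a carbonyl oxide and a carbonyl compound.

Which bonds change on the way? Two bonds break: C2-C5 and O3-O8. These two share no atom, and O8-C5 links one to the other. With both gone, the ring comes apart into two molecules, one holding C5 and O8, the other holding C2, O7 and O3. No new bond forms between atoms that were unconnected at the start. C2-O7 rises to a double bond, and O8-C5 rises to a double bond.

What are the two molecules at the far end? One is `C[CH:5]=[O:8]`, the carbonyl compound, in which C5 keeps its methyl group and its hydrogen and is double-bonded to O8. The other is `CC(C)(C)/[CH:2]=[O+:7]/[O-:3]`, the carbonyl oxide, in which C2 keeps its tert-butyl group and its hydrogen and is double-bonded to O7. Here O7 bears a formal positive charge, and O3, now the end atom of the chain, bears a formal negative charge.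

One saddle point lies between the ring and this pair of molecules, and the path was followed from it down to both ends. How far have the two breaking bonds come there, and where does that place this step among others of its class?

How far a bond has come means the share that it has made of its change in Wiberg bond order between the path's two ends; energies are electronic, at B3LYP-D3(BJ)/def2-SVP, in the gas phase, counted from the minimum at the reactant end of the path. 18.9 kcal/mol is the barrier, -9.7 kcal/mol the reaction energy. The saddle point has C2-C5 at 1.94 Å (bond order 0.51) and O3-O8 at 2.01 Å (bond order 0.38). The 32 steps of its class, computed alike, have a median of 54% for how far the two breaking bonds have come at the saddle point, and eight of ten lie between 53% and 58%; here it is 54% on the mean: this step lies at that median. Up to a reaction energy of -10.1 kcal/mol, their median, these steps make up the more downhill half, with saddle points at a median of 54%; the other half at 56%: in this class the bonds have come less far at the saddle points of the more downhill steps; this step is of the less downhill half. Three classes computed alike, in the order of their median reaction energies, each with that median and with the median of how far the bonds have come at its saddle points: a 1,3-dipolar cycloaddition of a nitrile sulfide to an alkyne, 205 steps: -75.4 kcal/mol, 18%; this step's class, 32 steps: -10.1 kcal/mol, 54%; a 1,5-shift of an acyl group between the two oxygens of an enol ester of a 1,3-dicarbonyl compound, 73 steps: +0.3 kcal/mol, 50%. Of every 100 steps of this step's class 0 have the bond in C2-C5's place further along at the saddle point, 91 the one in O3-O8's place, and in 9 the two are level or no call can be made; for this step no call can be made.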